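Start with the groups, read straight off the drawing: `C[n:4]1[n:8][n:5][c:2](-c2ccc(C#N)cc2)[n:9]1>>C[N-:4][N+:9]#[C:2]c1ccc(C#N)cc1.[N:8]#[N:5]`. A methyl group sits on N4, and it is the one substituent on any ring nitrogen. C2, the one ring carbon, carries a phenyl ring, and that phenyl ring has a cyano group at its para position. N8, N5 and N9 carry no substituent at all. N9 stands between the two substituted atoms, bonded to both N4 and C2. N8 and N5 make up the other way round the ring between those same two atoms. As drawn, from left to right, this step is a loss of dinitrogen from a 2,5-disubstituted tetrazole to a nitrile imine.

Now the account of the step, for later me. The reactant `Cn1nnc(-c2ccc(C#N)cc2)n1` is a five-membered ring with four nitrogens and one carbon. Labelled, it is `C[n:4]1[n:8][n:5][c:2](-c2ccc(C#N)cc2)[n:9]1`, and the walk round the ring goes N4, N8, N5, C2, N9, then back to N4. Worth writing that order down, because everything else comes from it.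

Two bonds break: C2-N5 and N4-N8. These are the two ring bonds on either side of the N8-N5 pair, and cutting both lifts that pair out of the ring as one unit. No bond forms between atoms that were unconnected in the reactant. One molecule goes in and two come out.

The first product is `[N:8]#[N:5]`, where N8-N5 is drawn as a triple bond, the bond of dinitrogen. The other product is the open chain `C[N-:4][N+:9]#[C:2]c1ccc(C#N)cc1`. Reading along it: the methyl group on N4, then N9, then C2, then the phenyl ring with its cyano group. Here C2-N9 is drawn as a triple bond. N4 has a formal negative charge and N9 a formal positive charge, whereas the reactant is drawn with no formal charges at all. The methyl group stays on N4, the phenyl ring stays on C2, and the cyano group is drawn the same on both sides. At B3LYP-D3(BJ)/def2-SVP in the gas phase: electronic energies, counted from the minimum at the reactant end of the path; a bond's progress is the share made of its change in Wiberg bond order between the path's two ends. 44.2 kcal/mol up to the saddle point, +25.3 kcal/mol from end to end of the path. The saddle point has C2-N5 at 1.82 Å (bond order 0.49) and N4-N8 at 2.20 Å (bond order 0.30). On the mean the two breaking bonds have come 70% of their way at the saddle point; the 278 steps of its class computed alike show a median of 68%, eight of ten between 67% and 71%: this step lies at the upper edge of that span, within a point of its end. Of these steps the half with a reaction energy of +19.6 kcal/mol or under has its saddle points at a median of 68%, the other half at 68%: within a point of each other: in this class the two halves do not part; this step is of the more uphill half. Three classes computed alike, in the order of their median reaction energies, each with that median and with the median of how far the bonds have come at its saddle points: 68 steps of the kind a 1,3-dipolar cycloaddition of a nitrile oxide to a thiocarbonyl group: -35.1 kcal/mol, 23%; 176 steps of the kind a 6 pi electrocyclic ring closure: -22.7 kcal/mol, 40%; this step's own class, 278 steps: +19.6 kcal/mol, 68%. In this step's class the bonds have come within 3 points of the class's median in eight of ten or more of the steps: so much to allow for on a next step of the class. At the more reliable ωB97M-V/def2-TZVP the median reaction energy for the 1,3-dipolar cycloaddition of a nitrile oxide to a thiocarbonyl group would be about -45 kcal/mol in place of -35.1 kcal/mol.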